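In `C[C:2]([CH3:1])=[C:6](C)[N-:8][N+:9]#[C:5]c1cccc(F)c1>>C[C:2](=[CH2:1])/[C:6](C)=[N:8]\[N:9]=[CH:5]\c1cccc(F)c1`, C5 bears a meta-fluorophenyl group and is triple-bonded to N9, while C2 bears two methyl groups, one of which is C1 with its hydrogen H1. The step drawn here, read from left to right, is a [1,6] shift of hydrogen from a methyl group, cis to the dipole on the far carbon of the vinyl group, to the nitrile carbon of an N-vinyl nitrile imine, giving an azine. This shift is one of two rival steps of this nitrile imine, and this calculation does not show it to beat the other, ring closure to a 4H-pyrazole. In the reactant, N8 carries a formal negative charge and N9 a formal positive charge. N8 stands on C6, which also bears a methyl group and is double-bonded to C2. The chain of heavy atoms that links the two reacting centres runs C1, C2, C6, N8, N9, C5, six atoms in all. H1 passes from C1 to C5 along this chain: H1-C1 breaks and H1-C5 forms, one bond of each kind. The drawn bonds between the heavy atoms change as well. C1-C2 rises to a double bond, and C1 becomes a methylene end with two hydrogens. C2-C6 drops to a single bond. C6-N8 rises to a double bond. N9-C5, drawn triple in the reactant, is drawn double in the product. The product carries no formal charge on any atom. In it, C5 is bonded to the former H1, to the meta-fluorophenyl group and to N9, and C2 is bonded to C1, to C6 and to a methyl group. The geometries are those optimised in the gas phase, and a solvent model enters by single-point energies on them; one level serves throughout, B3LYP-D3(BJ)/def2-SVP, and the energies are electronic; barriers are heights above the reactant at its lowest located minimum. From the gas phase to a conductor-like polarizable continuum model of toluene this step's barrier goes from 22.9 kcal/mol to 22.7 kcal/mol; that makes a shift of -0.2 kcal/mol. Among the steps counted for the class, 99 in all, the shifts centre on a median of -0.3 kcal/mol, with eight of ten inside -0.5 kcal/mol to -0.1 kcal/mol; this step belongs to those counted and lies within that span. Turning to a further step of this class, the class's rule gives that step's barrier in the conductor-like model of toluene as the one in the gas phase less 0.3 kcal/mol; the margin that goes with the estimate is 0.2 kcal/mol, the farthest that the span runs from its median; the margin is on the shift alone, not on how true the continuum model is; more than half of the median shift is margin here (0.2 kcal/mol of 0.3 kcal/mol): the direction carries to a further step, the size much less so. For the step at hand, 22.9 kcal/mol less 0.3 kcal/mol gives 22.6 kcal/mol; computed in the conductor-like model of toluene, the barrier is 22.7 kcal/mol; the two lie 0.1 kcal/mol apart, inside the margin; had nothing been taken off, 0.2 kcal/mol would lie between the two.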